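`[BH3-:3][NH3+:5].FC(F)[C:1](C1OCCO1)=[O:9]>>[BH2:3][NH2:5].FC(F)[C@H:1](C1OCCO1)[OH:9]`

`[BH3-:3][NH3+:5].FC(F)[C:1](c1ccccc1Cl)=[O:9]>>[BH2:3][NH2:5].FC(F)[C@H:1](c1ccccc1Cl)[OH:9]`

One class holds both reactions shown: taken from left to right as drawn, either one is a transfer of two hydrogens from an amine borane to a carbonyl group.

Common to the 1,3-dioxolan-2-yl member and the 2-chlorophenyl member are the amine borane on the left-hand side and the difluoromethyl group of the ketone beside it. In the amine borane, B3 is bonded to N5, and both atoms bear a formal charge; H3 stands on B3 and H5 on N5. In the ketone, C1 carries a double bond to O9. The right-hand side of each reaction has two molecules: a neutral compound of B3 and N5, with two hydrogens on each of these atoms, and a secondary alcohol. The alcohol has two bonds that the left-hand side lacks, H3-C1 and H5-O9. Gone are B3-H3 and H5-N5, and C1-O9 drops to a single bond. The one group that is changed stands directly on C1, on both sides of each reaction. In the 1,3-dioxolan-2-yl member it is bonded to C1 through the ring carbon between the two ring oxygens. In the 2-chlorophenyl member it is bonded to C1 through a ring carbon, and the chlorine stands on the neighbouring ring carbon. The 1,3-dioxolan-2-yl ring has five atoms, the 2-chlorophenyl ring six.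

For both members the reaction energy is taken between the separate, relaxed molecules of the two sides, right-hand side less left-hand side; a difference of 1.0 kcal/mol or less is too close to call; above that, the lower reaction energy is the more negative or less positive one; gas phase and electronic energy are common to the four reaction energies; reactants and products keep the structures optimised at B3LYP-D3(BJ)/def2-SVP, at whichever level their energy is computed.

At B3LYP-D3(BJ)/def2-SVP the reaction energy of the 1,3-dioxolan-2-yl member is -31.6 kcal/mol and that of the 2-chlorophenyl member -27.6 kcal/mol; the 1,3-dioxolan-2-yl member's reaction energy is the lower of the two, by 4.0 kcal/mol.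

Taken at ωB97M-V/def2-TZVP, the reaction energy is -32.8 kcal/mol in the 1,3-dioxolan-2-yl member's case and -30.0 kcal/mol in the 2-chlorophenyl member's: the 1,3-dioxolan-2-yl member is lower in reaction energy by 2.8 kcal/mol.

On paper, the 2-chlorophenyl member's reaction forwards and the 1,3-dioxolan-2-yl member's backwards add up to an exchange, whose energy is the 2-chlorophenyl member's reaction energy less the 1,3-dioxolan-2-yl member's.

Putting ωB97M-V/def2-TZVP in place of B3LYP-D3(BJ)/def2-SVP shifts the 1,3-dioxolan-2-yl member's reaction energy by -1.2 kcal/mol and the 2-chlorophenyl member's by -2.4 kcal/mol; the difference was +4.0 kcal/mol and becomes +2.8 kcal/mol: a change of 1.2 kcal/mol.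

From 249 reactions of this class 271 pairs were formed and counted: one reaction energy shifts by 1.7 kcal/mol and a pair's difference by 0.5 kcal/mol (median sizes); in eight pairs out of ten the difference changes by 1.3 kcal/mol at most; ranking is possible at B3LYP-D3(BJ)/def2-SVP for 198 pairs: at ωB97M-V/def2-TZVP the ranking comes out the same in 183, opposite in none, too close to call in 15; this pair is part of that count.

If a further pair from the class is to be judged, estimate the difference at ωB97M-V/def2-TZVP by the one at B3LYP-D3(BJ)/def2-SVP; eight times out of ten the two lie within 1.3 kcal/mol; in 183 of the 198 ranked pairs the lower member stays the same; for a single reaction energy the median shift is 1.7 kcal/mol, two times the difference's 0.5 kcal/mol or more; whether either level is right in itself, these counts do not say.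

Held against that rule, this pair's difference changes by 1.2 kcal/mol, within the rule's 1.3 kcal/mol; and the 1,3-dioxolan-2-yl member keeps the lower reaction energy from B3LYP-D3(BJ)/def2-SVP to ωB97M-V/def2-TZVP.

How often such an estimate holds was counted on some computed cases of the class; for further cases it may hold less often.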